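Bonds to make and break, by label, in `C/[N:6]=[C:7](\c1ccc(-c2ccoc2)cc1)[N:5]=[N+:4]=[N-:1]>>C[n:6]1[c:7](-c2ccc(-c3ccoc3)cc2)[n:5][n:4][n:1]1`: the list is N6-N1, a bond to make. The step drawn here, read from left to right, is an azide-tetrazole ring closure.

Notes to self: the left-hand molecule is an imidoyl azide. N6 is its imine nitrogen, double-bonded to C7, and N5 is the azide nitrogen attached to C7. The chain runs on from N5 through N4 to N1, the terminal nitrogen. Formal charges sit on that chain: plus on N4, minus on N1. The right-hand molecule is a neutral tetrazole, a five-membered ring of four nitrogens and one carbon, with no formal charges anywhere as drawn. The two sides are isomers. The new bond N6-N1 closes the ring by joining the terminal nitrogen of the chain to the imine nitrogen. No atom-to-atom connection of the left-hand molecule is lost. With the product ring written in localised bonds, N6-C7 and N5-N4 drop to single bonds and C7-N5 rises to a double bond. N6 carries a methyl group, so the new ring has one nitrogen bearing a substituent. C7 carries a benzene ring. At the para position of that benzene ring sits a furan, joined through a carbon beta to the furan oxygen. On the tetrazole, N6 and C7 are adjacent ring atoms, with the methyl group and the aryl group on neighbouring positions.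

The class is one in which one molecule becomes another; both reaction energies are taken between the reactant and the product, each at its lowest located minimum, the reactant side's energy being taken off the product side's; everything here is at B3LYP-D3(BJ)/def2-SVP in the gas phase, the geometries and harmonic frequencies too. This step has an electronic reaction energy of -18.2 kcal/mol; with zero-point energy it stands at -16.5 kcal/mol: a correction of +1.7 kcal/mol. Zero-point energy is what vibrations hold even at absolute zero; no molecule is gained or lost here, so the correction reflects stiffer or softer vibrations, not more or fewer of them. Class aside, over 14,077 computed steps in which one molecule becomes another, none larger than 26 non-hydrogen atoms, the median of the corrections is 0.0 kcal/mol and four in five fall between -0.9 kcal/mol and +1.8 kcal/mol; for any such step of a class not counted here the electronic reaction energy stands as the estimate; margin 1.8 kcal/mol. In this one class 401 steps are counted: median correction +1.0 kcal/mol, four fifths of them between +0.9 kcal/mol and +1.7 kcal/mol; this step lies at the upper end of that range. The finer rule puts the reaction energy with zero-point energy of a further step of the class at its electronic reaction energy plus 1.0 kcal/mol, margin 0.7 kcal/mol, as far as that range reaches from the median; a margin here is on the correction alone, not on the reaction energy's own accuracy. Worked on this step, the rule by the count of molecules keeps -18.2 kcal/mol; computed: -16.5 kcal/mol; 1.7 kcal/mol apart, inside the count's margin of 1.8 kcal/mol. By the class's rule the estimate is -18.2 kcal/mol plus 1.0 kcal/mol, or -17.2 kcal/mol: a gap of 0.7 kcal/mol to the computed -16.5 kcal/mol, inside that rule's margin of 0.7 kcal/mol; on this step the class's rule is the closer of the two.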